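The question is what the step `N[N:5]([CH:7]=O)[CH2:3]O>>N/[N:5]=[CH:3]\O.O=[CH2:7]` does to its bonds and how far its barrier depends on the calculation behind it. As drawn, the reactant `N[N:5]([CH:7]=O)[CH2:3]O` has its reacting nitrogen, N5, bonded to three groups: an amino group, a formyl group with its carbon C7, and a hydroxymethyl group with its carbon C3. C3 bears N5, the hydroxyl oxygen and two hydrogens, one of which is H3. C7 bears N5, the carbonyl oxygen and one hydrogen. H3 stands on C3, and C7 is two bonds away from C3 through N5. A class means here the same pattern of bonds that form, break or change their order, between the same elements; its members are steps of two public data sets, computed anew. In this step H3 passes from C3 to C7: the C3-H3 bond breaks and the C7-H3 bond forms. In the same step the N5-C7 bond breaks, which parts the formyl carbon from the nitrogen that held it. The C3-N5 bond rises to a double bond. At the saddle point H3, C3, N5 and C7 form a ring of four atoms. The amino group on N5, the hydroxyl group on C3 and the carbonyl oxygen on C7 take no part in the bond changes as drawn: each stays on the atom that carried it in the reactant. One molecule gives two. The products are `N/[N:5]=[CH:3]\O`, with C3 now bearing one hydrogen and the hydroxyl group beside its double bond to N5, and formaldehyde, `[CH2:7]=O`, with C7 now bearing the former H3 beside its own hydrogen and the carbonyl oxygen. The geometries come from B3LYP-D3(BJ)/def2-SVP; the barriers, electronic energies in the gas phase, count from the minimum at the reactant end of the path. From M06-2X/def2-TZVP to ωB97M-V/def2-TZVP this step's barrier goes from 73.3 kcal/mol to 71.6 kcal/mol: by -1.7 kcal/mol. Among the 86 steps of its class computed alike the median move is -1.1 kcal/mol; between -2.0 kcal/mol and -0.3 kcal/mol lie eight of ten: this step lies inside that span. What to allow for on a next step of this class computed alike: 0.9 kcal/mol around the barrier at M06-2X/def2-TZVP with the class's median added, as in eight of ten or more of these steps. On this step itself 73.3 kcal/mol with the median added gives 72.2 kcal/mol, 0.6 kcal/mol from the 71.6 kcal/mol at ωB97M-V/def2-TZVP: within that allowance; taken as it is, the barrier at M06-2X/def2-TZVP misses that at ωB97M-V/def2-TZVP by 1.7 kcal/mol; this step is one of the 86 steps counted.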